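`CC(=O)N(C)c1cc[c:1](-[c:9]2[n:8][o:2][c:3](=O)[o:7]2)cc1`

Notes to self, reading the drawing. C9 sits in a five-membered ring, with the atoms in the order C9, N8, O2, C3, O7, and it carries a benzene ring through C1. The two ring positions next to C1 carry hydrogen only, and para to C1 the benzene ring bears an amide nitrogen with a methyl group and an acetyl group on it. C3 has an exocyclic carbonyl oxygen, and it is bonded to O2 and O7 in the ring. None of the labelled atoms carries a hydrogen. The step as drawn: `CC(=O)N(C)c1cc[c:1](-[c:9]2[n:8][o:2][c:3](=O)[o:7]2)cc1>>CC(=O)N(C)c1cc[c:1]([N:8]=[C:9]=[O:7])cc1.O=[C:3]=[O:2]`.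

As drawn, from left to right, this step is a loss of carbon dioxide from a dioxazolone to an isocyanate (the Lossen type).

Left side: one molecule, the dioxazolone `CC(=O)N(C)c1cc[c:1](-[c:9]2[n:8][o:2][c:3](=O)[o:7]2)cc1`. Right side: two molecules. One is the aryl isocyanate `CC(=O)N(C)c1cc[c:1]([N:8]=[C:9]=[O:7])cc1`, with the chain C1, N8, C9, O7. The other is carbon dioxide, `O=[C:3]=[O:2]`, built from C3, O2 and the carbonyl oxygen that C3 already carried. One bond is new on the product side: C1-N8, which puts the benzene ring on nitrogen. N8 was the ring neighbour of C9, the atom that C1 was bonded to on the left. Three bonds are gone: C1-C9, N8-O2 and C3-O7. The last two of these cut the five-membered ring in two places. C9-O7 rises to a double bond in the isocyanate. O2-C3 rises to a double bond in carbon dioxide.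

Each reaction energy is taken between the separate, relaxed molecules of the two sides; the energies are electronic, in the gas phase; only the level of the energy changes: the geometries are those of B3LYP-D3(BJ)/def2-SVP. At B3LYP/def2-SVP this step's reaction energy is -44.6 kcal/mol; at B3LYP-D3(BJ)/def2-SVP it is -41.0 kcal/mol, a shift of +3.6 kcal/mol. Among the 256 steps counted for this class, the same change of level shifts the reaction energy by +3.5 kcal/mol in the median, by +3.2 kcal/mol to +4.2 kcal/mol in eight of ten; this step, one of those counted, lies inside that span. Given a further step of the class, the reaction energy at B3LYP-D3(BJ)/def2-SVP is estimated as the one at B3LYP/def2-SVP plus 3.5 kcal/mol; the margin is 0.7 kcal/mol (how far the span above reaches from its median); such a margin covers the move from one level to the other and says nothing of the error left at the second. Worked on this step, -44.6 kcal/mol plus 3.5 kcal/mol makes -41.1 kcal/mol; the calculation at B3LYP-D3(BJ)/def2-SVP has -41.0 kcal/mol, a gap of 0.1 kcal/mol, inside the margin.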